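I begin with the ring of reacting atoms at the saddle point of `COC(=O)[CH:1]=[N+:6]=[N-:9].C[C:8](C(=O)C(F)(F)F)=[CH2:3]>>COC(=O)[C@@H:1]1[N:6]=[N:9][C@:8](C)(C(=O)C(F)(F)F)[CH2:3]1`: five atoms, C1, N6, N9, C8 and C3. I walk round it once. C1 carries the ester group and one hydrogen. N9 is the end nitrogen of the diazo chain. C8 carries the methyl group and the trifluoroacetyl group, and C3 is the methylene end of the alkene. Two bonds form: C1-C3 and N9-C8. C1-N6 drops to a single bond. C3-C8 drops to a single bond. N6-N9 is drawn double on both sides. As drawn, from left to right, this step is a 1,3-dipolar cycloaddition of a diazo compound to an alkene.

Now the energy. The saddle point and the minima on both sides were optimised at B3LYP-D3(BJ)/def2-SVP. Every other level is a single point on those optimised structures. I put my questions down plainly. How high is the barrier at the geometry's own level? What do the other two levels give for this one saddle point? How far does each stand from the geometry's own value?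

Unless the sentence names something else, read every energy as electronic energy at B3LYP-D3(BJ)/def2-SVP in the gas phase and every barrier as measured from the separated molecules. I take the geometry's own level to begin with. The optimised saddle point has a barrier of 8.0 kcal/mol in electronic energy above the separated molecules at B3LYP-D3(BJ)/def2-SVP in the gas phase. Next I change the level and keep the structures. The calculation now returns a barrier of 10.3 kcal/mol in electronic energy above the separated molecules at M06-2X/6-31G(d)//B3LYP-D3(BJ)/def2-SVP in the gas phase. One more level to try, again on the structures I have. This single point yields a barrier of 7.3 kcal/mol in electronic energy above the separated molecules at PBE0-D3(BJ)/def2-SVP//B3LYP-D3(BJ)/def2-SVP in the gas phase.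

That settles the barriers for now. What separates the two sides of the step? I go through the levels in the same sequence. For the optimised minima I note a reaction energy that comes to -23.5 kcal/mol in electronic energy between the separate, relaxed molecules of the two sides at B3LYP-D3(BJ)/def2-SVP in the gas phase. The next single point brings a reaction energy that comes to -32.5 kcal/mol in electronic energy between the separate, relaxed molecules of the two sides at M06-2X/6-31G(d)//B3LYP-D3(BJ)/def2-SVP in the gas phase. The remaining one comes out at a reaction energy that comes to -31.1 kcal/mol in electronic energy between the separate, relaxed molecules of the two sides at PBE0-D3(BJ)/def2-SVP//B3LYP-D3(BJ)/def2-SVP in the gas phase.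

Now I set each barrier against the geometry's own level, in that sequence once more. I write the shifts down one at a time. In electronic energy in the gas phase, the change from B3LYP-D3(BJ)/def2-SVP to M06-2X/6-31G(d)//B3LYP-D3(BJ)/def2-SVP raises the barrier, counted from the separated molecules, by 2.3 kcal/mol. One shift remains. In electronic energy in the gas phase, the change from B3LYP-D3(BJ)/def2-SVP to PBE0-D3(BJ)/def2-SVP//B3LYP-D3(BJ)/def2-SVP moves the barrier, counted from the separated molecules, by 0.7 kcal/mol: the two values count as about the same.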